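The forecaster had the two structures in front of it, the list of bonds that change, the level of theory and the medium. It had no energy, distance or charge from any calculation. Of the two molecules, partner A is `O=[C:9]=[CH:6]F`, which bears C6 and C9, and partner B is `COC(=O)OC[CH:7]=[O:5]`, which bears O5 and C7. In partner A the carbon C9 is doubly bonded to oxygen and to C6, and C6 carries the fluorine. In partner B the carbon C7 is doubly bonded to O5, and a methylene group links C7 to the carbonate group. C6-C7 forms and C9-O5 forms, while C6-C9 drops to a single bond, and so does C7-O5. The product as drawn has a four-membered ring with one oxygen in it.

Which contact should be the short one at the saddle point? The forecaster reasoned that C9 was the electrophilic site of partner A, drained further by the fluorine on its neighbour. The lone pair of O5 should therefore engage C9 readily, and a short C9-O5 distance would result. The C6-C7 contact should stay long, since it would require partner A to twist and C7 to pyramidalize.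

Where on the path should the saddle point lie? The forecaster judged that the transition state would be central, since the carbon-oxygen bond should be largely made and the ring would still be open.

How high should the barrier be? Although partner B gives up only the π bond of an unconjugated aldehyde, the forecaster mistakenly reasoned that the cycloaddition would cost both partners their conjugation. The fluorine should ease that cost somewhat, by making partner A more electrophilic. From these two considerations the forecaster inferred a single figure for the barrier.

What kind of path joins the partners to the product? The path runs in one stage, and the saddle point has a single imaginary frequency of 356i cm-1. Within that mode, of the stretching of the two forming bonds in the imaginary mode, C9-O5 makes up 76%.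

Where does the carbon-carbon bond end, and where does it stand at the saddle point? The optimised structures show C6-C7 measuring 1.54 Å at the product end of the path and C6-C7 measuring 2.37 Å at the transition state. The forecast of 2.20 Å for C6-C7 is 0.17 Å shorter than the calculated value.

The carbon-oxygen bond is the next distance to settle. Here the calculation has C9-O5 measuring 1.38 Å at the product end of the path and C9-O5 measuring 1.86 Å at the transition state. The forecast of 1.80 Å for C9-O5 is 0.06 Å shorter than the calculated value and counts as a hit.

Distances are one measure of the saddle point, and electron sharing is another. The bond orders are of Wiberg's kind, in the IAO basis and the charges are IAO charges, at B3LYP-D3(BJ)/def2-SVP. The two forming bonds show a C6-C7 bond order of 0.25 at the transition state and a C9-O5 bond order of 0.37. The bonds already present in the partners show a C6-C9 bond order of 1.38 and a C7-O5 bond order of 1.50. C6-C7 stands at 26% of its change in bond order, and C9-O5 stands at 36% of its change in bond order. On average the two forming bonds stand at 31% of their change in bond order. As to the position of the saddle point along the path, the blind forecast that the transition state would be central does not hold: the transition state is early.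

How is charge shared between the partners there? The structure carries a net charge of 0.00 e on partner A at the transition state and a net charge of 0.00 e on partner B at the transition state. For the carbon that takes up the oxygen, the path shows a charge of 0.39 e on C9 at the reactant end of the path and a charge of 0.42 e on C9 at the transition state. For the oxygen itself, it shows a charge of -0.36 e on O5 at the reactant end of the path and a charge of -0.38 e on O5 at the transition state.

Energies come next, and what follows is electronic energy at ωB97M-V/def2-TZVP on geometries from B3LYP-D3(BJ)/def2-SVP in the gas phase wherever nothing else is named, with each barrier counted from the complex of the two partners. Which pair of frontier orbitals of the partners stands closer? The gap from the HOMO of partner B to the LUMO of partner A at B3LYP-D3(BJ)/def2-SVP, 5.0 eV, is smaller than the gap from the HOMO of partner A to the LUMO of partner B at B3LYP-D3(BJ)/def2-SVP, 5.6 eV.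

What does the whole step release? The two ends of the path are separated by a reaction energy of -40.8 kcal/mol in electronic energy between the minima at the two ends of the path at ωB97M-V/def2-TZVP//B3LYP-D3(BJ)/def2-SVP in the gas phase.

How high is the climb to the saddle point? The calculation gives a barrier of 17.2 kcal/mol in electronic energy above the complex of the two partners at ωB97M-V/def2-TZVP//B3LYP-D3(BJ)/def2-SVP in the gas phase. The blind forecast of 24.0 kcal/mol for the barrier in electronic energy above the complex of the two partners at ωB97M-V/def2-TZVP//B3LYP-D3(BJ)/def2-SVP in the gas phase lies 6.8 kcal/mol over the calculated value.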